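Start with what the drawing gives: `COC(=O)[N-:3][N+:8](C)=[CH2:1].C/[CH:5]=[CH:6]\CC#N>>COC(=O)[N:3]1[N:8](C)[CH2:1][C@@H:6](CC#N)[C@H:5]1C`. In the first reactant, N3 carries the methyl carbamate group, while N8 carries a methyl group and a double bond to the methylene end C1. In the alkene, C5 bears a methyl group and C6 bears a cyanomethyl group, and the two substituents stand cis across the C6-C5 double bond. C1-C6 and N3-C5 are the two bonds that form, while C1-N8 and C6-C5 each drop to a single bond. The product as drawn holds a five-membered ring with two adjacent nitrogen atoms. As drawn, from left to right, this step is a 1,3-dipolar cycloaddition of an azomethine imine to an alkene.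

What could be guessed from this alone? The forecaster reasoned that a cyano group one carbon from the reacting centre could withdraw only mildly. The forecaster judged the alkene to be essentially unactivated. It expected some extra cost for the disubstitution and for distorting the cis alkene. The forecaster reasoned that trading two double bonds for two single bonds and a ring should be strongly exothermic. It expected the lost dipole stabilisation and the two adjacent stereocentres to reduce that gain somewhat.

Which number, though, deserves the name of barrier? One saddle point can be quoted in several ways, and the convention has to be known first. Here the convention is plain: unless something else is named, barriers are counted from the separated molecules and given in electronic energy, in the gas phase, at ωB97M-V/def2-TZVP//B3LYP-D3(BJ)/def2-SVP. The calculation finds a barrier that comes to 3.8 kcal/mol in electronic energy above the separated molecules at ωB97M-V/def2-TZVP//B3LYP-D3(BJ)/def2-SVP in the gas phase. The blind forecast of 18.0 kcal/mol for the barrier in electronic energy above the separated molecules at ωB97M-V/def2-TZVP//B3LYP-D3(BJ)/def2-SVP in the gas phase was 14.2 kcal/mol too high.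

Is a bare electronic energy what the molecules really have to climb? Zero-point energy is the vibrational energy that a molecule keeps even at absolute zero. That correction yields a barrier that comes to 5.1 kcal/mol in electronic energy with zero-point energy above the separated molecules at ωB97M-V/def2-TZVP//B3LYP-D3(BJ)/def2-SVP in the gas phase. Enthalpy is the next kind to ask about, and it gives a barrier that comes to 4.6 kcal/mol in enthalpy above the separated molecules at ωB97M-V/def2-TZVP//B3LYP-D3(BJ)/def2-SVP in the gas phase.

What of free energy? The harmonic treatment gives a barrier that comes to 19.0 kcal/mol in free energy (harmonic, 1 atm) above the separated molecules at ωB97M-V/def2-TZVP//B3LYP-D3(BJ)/def2-SVP in the gas phase. At B3LYP-D3(BJ)/def2-SVP in the gas phase, free energy (harmonic, 1 atm) in place of electronic energy raises the barrier, counted from the separated molecules, by 15.2 kcal/mol. Do the low modes matter? Treated after Grimme, they give a barrier that comes to 19.2 kcal/mol in free energy (low modes after Grimme, 1 atm) above the separated molecules at ωB97M-V/def2-TZVP//B3LYP-D3(BJ)/def2-SVP in the gas phase. The standard state is the last choice to check. Its harmonic form has a barrier that comes to 17.1 kcal/mol in free energy (harmonic, 1 M) above the separated molecules at ωB97M-V/def2-TZVP//B3LYP-D3(BJ)/def2-SVP in the gas phase. Its form with Grimme's low modes has a barrier that comes to 17.3 kcal/mol in free energy (low modes after Grimme, 1 M) above the separated molecules at ωB97M-V/def2-TZVP//B3LYP-D3(BJ)/def2-SVP in the gas phase.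

Where does the step lead? The separate molecules show a reaction energy that comes to -53.1 kcal/mol in electronic energy between the separate, relaxed molecules of the two sides at ωB97M-V/def2-TZVP//B3LYP-D3(BJ)/def2-SVP in the gas phase. The blind forecast of -32.0 kcal/mol for the reaction energy in electronic energy between the separate, relaxed molecules of the two sides at ωB97M-V/def2-TZVP//B3LYP-D3(BJ)/def2-SVP in the gas phase was 21.1 kcal/mol too high. The path itself shows a reaction energy that comes to -42.1 kcal/mol in electronic energy between the minima at the two ends of the path at ωB97M-V/def2-TZVP//B3LYP-D3(BJ)/def2-SVP in the gas phase. A second level shows a reaction energy that comes to -37.6 kcal/mol in electronic energy between the minima at the two ends of the path at B3LYP-D3(BJ)/def2-SVP in the gas phase.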